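Which groups sit on the reacting atoms? In `O=C(Oc1ccccc1)[CH:1]=[CH2:2]` the alkene carbon C1 carries the phenyl ester group and one hydrogen, and C2 is a plain methylene end. In `[N-:5]=[N+:3]=[O:8]` three atoms stand in a row, with N3 in the middle between N5 and O8. The product `O=C(Oc1ccccc1)[C@@H:1]1[O:8][N:3]=[N:5][CH2:2]1` holds a ring of five atoms as drawn.

Which bonds must change? O8-C1 forms and N5-C2 forms. C1-C2 and N3-O8 each drop to a single bond. At the saddle point the reacting atoms form a ring of five atoms, and the ester carbonyl group is s-cis to the reacting C1-C2 double bond.

How high would one place the climb from the structures alone? The forecaster reasoned that the three-atom partner is a very stable and reluctant one, and that bending it should cost energy ahead of any return from the new bonds. It thought that the ester group would make the alkene a readier partner. The barrier was expected to remain high all the same.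

What would the ring formation give back? The forecaster argued that exchanging two pi bonds for two sigma bonds should release energy. It reasoned that the lost stabilization of the three-atom partner and a weak nitrogen-oxygen bond in the ring would consume part of that release.

An energy needs a convention, which is stated once: the level is ωB97M-V/def2-TZVP//B3LYP-D3(BJ)/def2-SVP in the gas phase and the energies are given in electronic energy, unless something else is named; a barrier is counted from the separated molecules. For the saddle point the calculation finds a barrier of 27.6 kcal/mol in electronic energy above the separated molecules at ωB97M-V/def2-TZVP//B3LYP-D3(BJ)/def2-SVP in the gas phase. On the height of that climb, the blind forecast of 25.0 kcal/mol for the barrier in electronic energy above the separated molecules at ωB97M-V/def2-TZVP//B3LYP-D3(BJ)/def2-SVP in the gas phase was 2.6 kcal/mol too low. The ring closure itself comes with a reaction energy of -9.1 kcal/mol in electronic energy between the separate, relaxed molecules of the two sides at ωB97M-V/def2-TZVP//B3LYP-D3(BJ)/def2-SVP in the gas phase. The blind forecast of -16.0 kcal/mol for the reaction energy in electronic energy between the separate, relaxed molecules of the two sides at ωB97M-V/def2-TZVP//B3LYP-D3(BJ)/def2-SVP in the gas phase was 6.9 kcal/mol too low.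

What does the kind of energy do to the same saddle point? With vibrations in their ground state included, one has a barrier of 28.5 kcal/mol in electronic energy with zero-point energy above the separated molecules at ωB97M-V/def2-TZVP//B3LYP-D3(BJ)/def2-SVP in the gas phase. The thermal step beyond that leads to a barrier of 27.7 kcal/mol in enthalpy above the separated molecules at ωB97M-V/def2-TZVP//B3LYP-D3(BJ)/def2-SVP in the gas phase.

The free energy of activation is the difference in free energy between the saddle point and the starting molecules, with the entropy term included at a chosen temperature and standard state. Here it amounts to a barrier of 39.1 kcal/mol in free energy (harmonic, 1 atm) above the separated molecules at ωB97M-V/def2-TZVP//B3LYP-D3(BJ)/def2-SVP in the gas phase. Treating the low modes differently yields a barrier of 39.7 kcal/mol in free energy (low modes after Grimme, 1 atm) above the separated molecules at ωB97M-V/def2-TZVP//B3LYP-D3(BJ)/def2-SVP in the gas phase. The other standard state brings a barrier of 37.2 kcal/mol in free energy (harmonic, 1 M) above the separated molecules at ωB97M-V/def2-TZVP//B3LYP-D3(BJ)/def2-SVP in the gas phase.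

What do other levels say on the same geometries? Side by side, the barrier in electronic energy above the separated molecules in the gas phase, always with the saddle point and the minima on both sides as optimised at B3LYP-D3(BJ)/def2-SVP, comes to 23.3 kcal/mol at B3LYP-D3(BJ)/def2-SVP, 27.4 kcal/mol at M06-2X/6-311+G(d,p), 23.2 kcal/mol at PBE0-D3(BJ)/def2-SVP and 27.6 kcal/mol at ωB97M-V/def2-TZVP. Against the geometry's own level, in electronic energy in the gas phase, the change from B3LYP-D3(BJ)/def2-SVP to M06-2X/6-311+G(d,p)//B3LYP-D3(BJ)/def2-SVP raises the barrier, counted from the separated molecules, by 4.1 kcal/mol.

What does a surrounding medium do? For acetonitrile, going from the gas phase to a conductor-like polarizable continuum model of acetonitrile at B3LYP-D3(BJ)/def2-SVP, in electronic energy, moves the barrier, counted from the separated molecules, by 0.1 kcal/mol, which counts as about the same, whereas going from the gas phase to the SMD (solvation model based on density) continuum model of acetonitrile at B3LYP-D3(BJ)/def2-SVP, in electronic energy, lowers the barrier, counted from the separated molecules, by 2.0 kcal/mol. For toluene, going from the gas phase to the SMD (solvation model based on density) continuum model of toluene at B3LYP-D3(BJ)/def2-SVP, in electronic energy, lowers the barrier, counted from the separated molecules, by 1.2 kcal/mol.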